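`C[C:1]1(C)[C:2](=O)[O:4][C@@H:7]1c1ccccc1Cl>>C[C:1](C)=[CH:7]c1ccccc1Cl.O=[C:2]=[O:4]`

`C[C:1]1(C)[C:2](=O)[O:4][C@@H:7]1c1ccoc1>>C[C:1](C)=[CH:7]c1ccoc1.O=[C:2]=[O:4]`

Each of the two reactions drawn here, read from left to right, is a loss of carbon dioxide from a beta-lactone ([2+2] cycloreversion to an alkene).

Same in the 2-chlorophenyl member and the 3-furyl member: a four-membered ring of three carbons and one oxygen, with a carbonyl group on one of the ring carbons. Now the labels. C1 carries two methyl groups and is bonded to C2 and C7. C2 is the carbonyl carbon and is bonded to the ring oxygen O4. O4 is bonded to C7 as well, and C7 carries one hydrogen and one further group.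

Two bonds break, C1-C2 and C7-O4. C1-C7 rises to a double bond. O4-C2 rises to a double bond.

The one group that is changed is the one on C7, directly on an atom whose bond to O4 breaks. In the 2-chlorophenyl member it is a benzene ring with chlorine on the ring carbon next to the point of attachment. In the 3-furyl member it is a furan ring of four carbons and one oxygen, attached through a carbon with one ring carbon between it and the ring oxygen.

Products: carbon dioxide, built from C2, O4 and the carbonyl oxygen, and an alkene with its double bond between C1 and C7. C1 keeps its two methyl groups; C7 keeps its hydrogen and the changed group.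

For either member a barrier is the height above the reactant at its lowest located minimum; every barrier below is an electronic energy in the gas phase; no structure is optimised anew for either level: the geometries are those of B3LYP-D3(BJ)/def2-SVP; a gap is called only where it is larger than 1.0 kcal/mol.

At B3LYP-D3(BJ)/def2-SVP the barrier is 40.3 kcal/mol for the 2-chlorophenyl member and 32.6 kcal/mol for the 3-furyl member, a gap of 7.7 kcal/mol with the 3-furyl member as the lower.

At B3LYP-D3(BJ)/def2-TZVP the calculation gives 36.7 kcal/mol for the 2-chlorophenyl member and 29.4 kcal/mol for the 3-furyl member: the 3-furyl member has the lower barrier, by 7.3 kcal/mol.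

From B3LYP-D3(BJ)/def2-SVP to B3LYP-D3(BJ)/def2-TZVP the 2-chlorophenyl member's barrier moves by -3.6 kcal/mol and the 3-furyl member's by -3.2 kcal/mol; with its sign, as the 3-furyl member's barrier less the 2-chlorophenyl member's, the gap reads -7.7 kcal/mol and then -7.3 kcal/mol: a move of 0.4 kcal/mol.

Across 196 counted pairs of 106 reactions in this class, a barrier's move has a median size of 3.4 kcal/mol, a gap's move one of 0.5 kcal/mol, and eight of ten gaps move by no more than 1.0 kcal/mol; 151 of the pairs have a gap that is called at B3LYP-D3(BJ)/def2-SVP: at B3LYP-D3(BJ)/def2-TZVP the order is kept in 140 of these, turned round in none and too close to call in 11; this pair is among those counted.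

For a further pair of this class, carry the gap over from B3LYP-D3(BJ)/def2-SVP to B3LYP-D3(BJ)/def2-TZVP unchanged and allow 1.0 kcal/mol, which covers eight cases of ten; a single barrier is another matter: its median move, 3.4 kcal/mol, is at least twice the gap's, 0.5 kcal/mol; the 1.0 kcal/mol comes from the spread of the gaps' moves and says nothing of the error of either level.

Here the gap moves by 0.4 kcal/mol, which is within the allowance of 1.0 kcal/mol; the order of the two holds, with the 3-furyl member the lower at B3LYP-D3(BJ)/def2-SVP as at B3LYP-D3(BJ)/def2-TZVP.

How often such an estimate holds was counted on some computed cases of the class; for further cases it may hold less often.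

Outside that comparison, on the same geometries, the more reliable ωB97M-V/def2-TZVP gives barriers of 46.6 kcal/mol for the 2-chlorophenyl member and 39.4 kcal/mol for the 3-furyl member.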